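Question: for the reaction `COC(=O)C[C-:4]([N+:3]#[C:5]C)[C:6](C)=[O:9]>>COC(=O)C[c:4]1[n:3][c:5](C)[o:9][c:6]1C`, which bonds change, and what barrier does the step have?

Answer. C4, the carbon with the formal negative charge in `C[C:5]#[N+:3][C-:4](CC(=O)OC)[C:6](C)=[O:9]`, carries three groups: a methylene that leads to the methyl ester, the nitrogen N3, and the acetyl carbon C6. N3 bears the formal positive charge and is joined by a triple bond to C5, and C5 carries a methyl group. C6 carries a methyl group of its own and is double-bonded to O9. Counted from O9, the atoms O9, C6, C4, N3 and C5 make an open chain, with O9 and C5 as its two ends. One end is a carbonyl oxygen, and the other is the carbon of the triple bond to the positive nitrogen. A bond between these ends closes a ring. The product `COC(=O)Cc1nc(C)oc1C` is an oxazole, a five-membered ring with one oxygen and one nitrogen, and it bears no formal charge. Reactant and product hold the same atoms: nothing leaves, and no hydrogen moves. The ester group and its methylene stand outside the ring and come through unchanged, as do the two methyl groups.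

Now the bonds, read off the two drawings. C5-O9 is the new bond. C6-O9 drops to a single bond. C4-C6 rises to a double bond. The triple bond C5-N3 becomes a double bond of the ring. N3 stays attached to C4, and the two formal charges are gone. One bond forms, none breaks, and the rest of the change lies in bond orders, all within this one step.

How high is the barrier to this closure?

Each number in a solvent rests on single points at the gas-phase geometries, in electronic energy at B3LYP-D3(BJ)/def2-SVP, and is set against the gas phase; the barrier is counted from the minimum at the reactant end of the path; up to 0.5 kcal/mol counts as about the same.

The calculation gives a barrier of 1.7 kcal/mol in the gas phase for the closure.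

The conductor-like model raises the barrier by 1.5 kcal/mol in acetonitrile and raises it by 0.8 kcal/mol in toluene.

SMD raises the barrier by 1.6 kcal/mol in acetonitrile and raises it by 1.2 kcal/mol in toluene.

The conductor-like model and SMD lie within 0.5 kcal/mol of each other in the barrier, for each solvent.

By charge is meant the IAO charge.

The labelled atoms as drawn are N3 and C5 of the triple bond, C4 with its formal negative charge, and C6 and O9 of the carbonyl group; at them C5-O9 forms, C6-O9 drops to a single bond, C4-C6 rises to a double bond and C5-N3 goes from a triple to a double bond.

Signs aside, the labelled atoms bear about as much charge at the transition state as at the reactant end of the path.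

Of every 100 steps computed alike whose labelled atoms bear about as much charge, signs aside, at the transition state, acetonitrile in the conductor-like model lowers the barrier in 46, leaves it about the same in 36 and raises it in 18: this step is one of the 18 with the higher barrier; in SMD acetonitrile raises this step's barrier.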